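First reaction: `[H]/N=C1/N[C:9]2(C)[O:6][N:5]12>>[H]/N=C1/N[C:9](C)=[N+:5]1[O-:6]`. Second reaction: `[H]/N=C/[CH2:2][C-:3]=[NH2+:10]>>[H]/N=C/[CH:2]=[CH:3]\[NH2:10]`. Between the opening of the oxaziridine ring to a nitrone and the shift of a hydrogen from a methylene carbon to its neighbouring carbon, which has the higher barrier, and how far apart do the two stand in electronic energy and in free energy?

Take the starting molecule of the first reaction, `[H]/N=C1/N[C:9]2(C)[O:6][N:5]12`, atom by atom. It has seven heavy atoms: three carbons, three nitrogens and one oxygen. Two rings are fused along the bond between C9 and N5. One ring has three members, C9, O6 and N5, and that is the oxaziridine. The other ring has four members: C9, a nitrogen carrying one hydrogen, a carbon carrying an imine outside the ring, and N5. The imine nitrogen carries a hydrogen of its own. C9 has four neighbours: a methyl group, the ring nitrogen with its hydrogen, O6 and N5. N5 has three neighbours, all of them ring atoms: C9, O6 and the imine carbon. The drawing shows no formal charge anywhere. Five bonds to hydrogen stand on this molecule, three in the methyl group and two on nitrogens, and none of them changes in the step.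

Now the change. C9-O6 breaks, and the drawing shows no new bond between atoms that were apart. C9-N5 rises to a double bond. The three-membered ring is gone and the four-membered ring stays. O6 remains attached to N5 alone and carries a formal negative charge, while N5 carries a formal positive charge. The product, `[H]/N=C1/N[C:9](C)=[N+:5]1[O-:6]`, is a nitrone built into a four-membered ring. C9 now has three neighbours, the methyl group, the ring nitrogen and N5, and the imine still stands outside the ring. At the transition state the reacting atoms C9, O6 and N5 form a ring of three atoms. What is there at the end that was not there at the start is a carbon-nitrogen double bond inside the ring and a pair of opposite charges on neighbouring atoms.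

The second reaction's starting molecule, `[H]/N=C/[CH2:2][C-:3]=[NH2+:10]`, has no ring at all. It is an open chain of five heavy atoms, three carbons and two nitrogens. At one end sits an imine: a nitrogen with one hydrogen, doubly bonded to a carbon with one hydrogen. That imine carbon is bonded to C2, a methylene carbon whose two hydrogens include H2. C2 is bonded to C3, which carries no hydrogen and is drawn with a formal negative charge. C3 is doubly bonded to N10, which carries two hydrogens and a formal positive charge. Six bonds to hydrogen stand on this molecule: one on the imine nitrogen, one on the imine carbon, two on C2 and two on N10.

The change moves H2 from C2 to its neighbour C3. C2-H2 breaks and C3-H2 forms. C3-C2 rises to a double bond and N10-C3 drops to a single bond. The two formal charges are gone from the product, `[H]/N=C/[CH:2]=[CH:3]\[NH2:10]`. Its chain now runs imine, then a carbon-carbon double bond, then an amino group on C3, with one single bond between the two double bonds. At the transition state three of the four named atoms, C2, C3 and H2, form a ring, and N10-C3 lies outside it. What is new at the end is a hydrogen on C3 and a molecule with no formal charges.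

Now the two drawings side by side. Each starts from one molecule and ends as one, and no atom leaves or comes in. Each carries an imine with its hydrogen, and in neither does the imine hold a bond that changes. In each, a single bond between two labelled heavy atoms rises to a double bond: C9-N5 in one, C3-C2 in the other. The charges run opposite ways: one drawing goes from no charges to a pair of charges, the other from a pair of charges to none. One molecule is a ring system from start to end, the other an open chain from start to end. Only the ring system holds an oxygen. The bond that breaks in the ring system joins two heavy atoms, and the bond that breaks in the chain joins a carbon to a hydrogen. Look at the atoms at the changing bonds: in the second reaction a hydrogen is among the atoms whose bonds form or break, in the first reaction none is; both start from one molecule and end as one; the two are paired because their electronic barriers lie within 5.0 kcal/mol, their heavy atoms within three, they share no molecule and are not of one class.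

Each barrier is counted from the minimum at the reactant end of the path; all stand at ωB97M-V/def2-TZVP on geometries from B3LYP-D3(BJ)/def2-SVP in the gas phase. Zero-point and thermal terms come from a frequency calculation at B3LYP-D3(BJ)/def2-SVP, at 298.15 K. From electronic energy to free energy, the first reaction's barrier in kcal/mol reads 36.8 (electronic energy), 35.4 (zero-point energy added), 35.5 (enthalpy), 35.1 (free energy, harmonic, 1 atm), 35.1 (free energy, low modes after Grimme, 1 M). The second reaction's barrier in kcal/mol: electronic energy 31.8; with zero-point energy 29.0; enthalpy 29.0; free energy (harmonic, 1 atm) 29.0; free energy (low modes after Grimme, 1 M) 29.0. A move of the standard state from 1 atm to 1 M changes neither free-energy barrier: one species goes in and one saddle point comes out in each reaction. Apart from the standard state, the last step moves the first reaction's barrier by 0.0 and the second's by 0.0 kcal/mol: the low modes' treatment after Grimme.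

The first reaction's barrier is the higher in both: by 5.0 kcal/mol in electronic energy and by 6.1 kcal/mol in free energy (low modes after Grimme, 1 M), a gap wider by 1.1 kcal/mol. Zero-point energy changes the first reaction's barrier less the second's by +1.4, the step to enthalpy by +0.1, the step to free energy by -0.4 and the last step by 0.0 kcal/mol: +1.1 kcal/mol in all, from +5.0 kcal/mol in electronic energy to +6.1 kcal/mol in free energy (low modes after Grimme, 1 M); a plus raises the first reaction's barrier against the second's. Of the four steps zero-point energy moves the gap most; among pairs of this kind (a hydrogen at the changing bonds in one reaction alone; both from one molecule to one) drawn as this one is, computed alike, in which one step leads at all, it is that step in 74 of every 100. With zero-point energy the second reaction's barrier changes by -2.8 and the first reaction's by -1.4 kcal/mol: the lower step, by 1.4 kcal/mol, is the second reaction's.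

C2-H2 sits on the methylene carbon of the second reaction's chain, between the imine carbon and C3. Above 2,500 cm-1 the first reaction has five modes in the reactant and five at the saddle point, the second six and five; in both the first count equals the number of bonds to hydrogen atoms; in the second reaction one bond to hydrogen breaks, C2-H2, and one such mode is missing at the saddle point; in the first reaction none breaks and none is missing. Taking the stretches of the drawn bonds to hydrogen apart from everything else, the modes above 2,500 cm-1 move the first reaction's barrier by 0.0 and the second's by -3.8 kcal/mol: the second reaction's part is the lower by 3.8 kcal/mol; all other modes together move the first's by -1.4 and the second's by +1.0 kcal/mol. Our pair has H2 at its changing bonds in the second reaction alone: the zero-point step is the lower where a hydrogen is among the atoms whose bonds form or break, as in 79 of 100 pairs of this kind; here every pair of the kind is counted, whichever step leads, and only the two zero-point steps are compared. Stretches of bonds to hydrogen make up the modes above 2,500 cm-1; the second reaction's saddle point has one such stretch fewer than the reactant, that of the bond to hydrogen that breaks, and that stretch's zero-point energy comes off the barrier; of the 3.8 kcal/mol that the modes above 2,500 cm-1 put between the two zero-point steps, all other modes together take back 2.4 kcal/mol.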